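What happens to the atoms when this diazo compound meets this nitrile, and how high is the barrier?

The groups on the reacting atoms can be read straight off the drawing, so let us begin there: `C[CH:1]=[N+:4]=[N-:6].COC(=O)[C:5]#[N:7]>>COC(=O)[C:5]1=[N:7][N:6]=[N:4][C@@H:1]1C`. The step drawn here, read from left to right, is a 1,3-dipolar cycloaddition of a diazo compound to a nitrile.

Start with the diazo compound, `C[CH:1]=[N+:4]=[N-:6]`. Its carbon C1 carries a methyl group and one hydrogen, and a double bond links it to N4. N4 bears a positive formal charge and is double-bonded to the end nitrogen N6, which bears a negative formal charge. N6 has no other neighbour.

Now the nitrile, `COC(=O)[C:5]#[N:7]`. A triple bond joins C5 to N7, and N7 carries no substituent. C5 carries a methyl ester group, attached through the carbonyl carbon, so the ester stands directly on a reacting atom. The methyl group and hydrogen on C1 and the whole ester group come through the change as drawn with their own bonds intact.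

Two bonds form. C1-C5 joins the carbon of the diazo compound to the carbon of the nitrile. N6-N7 joins the end nitrogen of the diazo compound to the nitrogen of the nitrile. C1-N4 drops to a single bond, and C5-N7 drops to a double bond. N4-N6 is drawn as a double bond on both sides of the arrow. Neither molecule loses an atom.

The product, `COC(=O)[C:5]1=[N:7][N:6]=[N:4][C@@H:1]1C`, holds a new ring of five atoms: C1, C5, N7, N6 and N4. The formal charges on N4 and N6 are gone. C5 now bears the ester group and its double bond to N7, and C1 bears the methyl group, its hydrogen and two ring bonds, and is drawn as a stereocentre.

Both barriers count from the separated molecules, at B3LYP-D3(BJ)/def2-SVP in the gas phase, with geometries and harmonic frequencies of that level; in this class two molecules meet at the saddle point. Zero-point energy is what a molecule's vibrations keep at absolute zero; a barrier takes in its change from starting point to saddle point. 7.3 kcal/mol in electronic energy, 8.8 kcal/mol with zero-point energy: a correction of +1.5 kcal/mol. Over 47 counted reactions of the class: a median of +1.4 kcal/mol, +0.9 kcal/mol to +1.8 kcal/mol for four in five. Adding 1.4 kcal/mol to the electronic barrier of each of these reactions gave the one with zero-point energy to within 0.5 kcal/mol in at least four cases in five: the margin to keep. Here: 8.7 kcal/mol by the sum, 8.8 kcal/mol by the calculation: 0.1 kcal/mol apart, inside the margin.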